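How does this ring come apart, `O=[c:7]1[o:2][n:9][c:5]([CH2:4]CC(F)(F)F)[o:6]1>>O=[C:7]=[O:2].FC(F)(F)C[CH2:4][N:9]=[C:5]=[O:6]`, how high is the barrier, and what does the transition state look like?

The forecaster reasoned that the alkyl group would have to migrate during the stretching of N9-O2, and it reasoned that this migration would be what the barrier pays for. It reasoned that N9-O2 would be the weakest bond in the ring, so that bond should be stretched well past its normal length. The forecaster expected C4-C5 to be only partly broken at that point, since alkyl migration should trail the cleavage of N9-O2. The forecaster argued that a primary alkyl group would migrate less readily than an aryl group, and it argued that the inductive pull of the trifluoromethyl group would add to the barrier. The forecaster inferred a figure for the barrier from those two thoughts. The forecaster concluded that the bond changes overall should put the transition state central on the path.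

Now to the structures themselves. The reactant holds a five-membered ring. Going round it from C7 one meets O2, N9, C5 and O6, and the ring closes back on C7. C7 carries the exocyclic oxygen, and C5 carries the side chain through C4. That chain runs on through a second methylene to the trifluoromethyl group. On the right of the arrow, C7 leaves with O2 as carbon dioxide, C4 sits on N9, and C5 stands between N9 and O6. Three bonds break, N9-O2, C7-O6 and C4-C5, and one forms, C4-N9.

As drawn, from left to right, this step is a loss of carbon dioxide from a dioxazolone to an isocyanate (the Lossen type).

Start with the nitrogen-oxygen bond. The ring gives an N9-O2 distance of 1.41 Å at the reactant end of the path, and the optimised structure has an N9-O2 distance of 1.92 Å at the transition state. The forecast of 2.00 Å for N9-O2 was 0.08 Å too long, which counts as a hit. Next comes the bond from the ring to the chain, with a C4-C5 distance of 1.48 Å at the reactant end of the path and a C4-C5 distance of 1.56 Å at the transition state. The forecast of 1.85 Å for C4-C5 was 0.29 Å too long. The carbon-oxygen bond in the ring has a C7-O6 distance of 1.39 Å at the reactant end of the path and then a C7-O6 distance of 2.27 Å at the transition state. The new bond shows a C4-N9 distance of 2.21 Å and ends with a C4-N9 distance of 1.43 Å at the product end of the path.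

The motion through this saddle point carries a single imaginary frequency of 365i cm-1. Of the stretching of the four forming and breaking bonds in the imaginary mode, N9-O2 makes up 47%, and of the stretching of the four forming and breaking bonds in the imaginary mode, C7-O6 makes up 35%.

How high does the climb go? What follows is electronic energy with zero-point energy at ωB97M-V/def2-TZVP on geometries from B3LYP-D3(BJ)/def2-SVP in the gas phase wherever nothing else is named, with each barrier counted from the reactant at its lowest located minimum. Reaching this saddle point from the ring takes a 38.2 kcal/mol barrier in electronic energy with zero-point energy above the reactant at its lowest located minimum at ωB97M-V/def2-TZVP//B3LYP-D3(BJ)/def2-SVP in the gas phase. The blind forecast of 34.0 kcal/mol for the barrier in electronic energy with zero-point energy above the reactant at its lowest located minimum at ωB97M-V/def2-TZVP//B3LYP-D3(BJ)/def2-SVP in the gas phase was 4.2 kcal/mol too low. The step as a whole comes to a reaction energy of -38.7 kcal/mol in electronic energy with zero-point energy between the separate, relaxed molecules of the two sides at ωB97M-V/def2-TZVP//B3LYP-D3(BJ)/def2-SVP in the gas phase.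

What remains is the shape of the transition state. By bond order is meant the Wiberg bond order in the IAO basis, by charge the IAO charge, at B3LYP-D3(BJ)/def2-SVP. The bond order of N9-O2 at the transition state, 0.35, is larger than that of C7-O6, 0.14, and the bond order of N9-O2 at the transition state, 0.35, is smaller than that of C4-C5, 0.82. The new bond stands at C4-N9 with a bond order of 0.14 at the transition state. Two bonds whose order changes show C5-O6 with a bond order of 1.54 and O2-C7 with a bond order of 1.70. On the ring oxygen that ends in the isocyanate, the calculation has O6 with a charge of -0.30 e at the reactant end of the path and O6 with a charge of -0.49 e at the transition state. The oxygen that leaves in carbon dioxide has O2 with a charge of -0.21 e at the reactant end of the path and O2 with a charge of -0.29 e at the transition state.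

How far has each bond come? C7-O6 has covered 86% of the way to its product bond order, and N9-O2 has covered 64% of the way to its product bond order. C4-C5 has covered 19% of the way to its product bond order, and C4-N9 has covered 13% of the way to its product bond order. The four forming and breaking bonds have made 46% of their change in bond order on average, with a synchronicity of 0.57 at the transition state. The blind forecast that the transition state would be central holds: the saddle point is central.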